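Bonds to make and break in `C[C:5]([CH3:2])=[C:8](C)[CH-:1][N+:4]#[C:6]C1OCCO1>>C[C:5](=[CH2:2])/[C:8](C)=[CH:1]\[N:4]=[CH:6]\C1OCCO1`: H2-C6 has to form and H2-C2 has to break. The step drawn here, read from left to right, is a [1,6] shift of hydrogen from a methyl group, cis to the dipole on the far carbon of the vinyl group, to the nitrile carbon of a C-vinyl nitrile ylide, giving a 2-azatriene. In the reactant `C[C:5]([CH3:2])=[C:8](C)[CH-:1][N+:4]#[C:6]C1OCCO1`, C2 is a methyl carbon on C5, and H2 is one of its three hydrogens. C5 also carries a second methyl group and is drawn double to C8. C8 has a methyl group of its own and is joined to C1, which bears one hydrogen and the formal negative charge. C1 is bonded to N4, the atom with the formal positive charge, and N4 is triply bonded to C6. C6 bears no hydrogen; its one substituent is a five-membered ring with two oxygens, attached through the ring carbon between them. The formal charges are gone in the product `[CH2:2]=[C:5](C)/[C:8](C)=[CH:1]\[N:4]=[CH:6]\C1OCCO1`: C2-C5 rises to a double bond, which makes C2 a methylene end, C5-C8 drops to a single bond, C8-C1 rises to a double bond, the carbon-nitrogen triple bond at C6 is now a double bond, and C6 bears the former H2 beside the ring. Barriers from the reactant at its lowest located minimum, in electronic energy, in the gas phase, on geometries optimised at B3LYP-D3(BJ)/def2-SVP. This step's barrier reads 13.2 kcal/mol at B3LYP-D3(BJ)/def2-SVP and 15.9 kcal/mol at ωB97M-V/def2-TZVP, a move by +2.7 kcal/mol. The median move among 166 steps of its class computed alike is +2.8 kcal/mol; eight of ten are found in the span from +2.0 kcal/mol to +3.6 kcal/mol: this step lies inside that span. What carries over to a next step computed alike is the barrier at B3LYP-D3(BJ)/def2-SVP plus the class's median, with an allowance of 0.8 kcal/mol, as an estimate of the barrier at ωB97M-V/def2-TZVP: in eight of ten cases or more a counted step stayed within the allowance. Before anything is added, this step's two barriers stand 2.7 kcal/mol apart; adding the median gives 16.0 kcal/mol and leaves 0.1 kcal/mol: within the allowance. This step is itself among the 166 steps counted.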